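Start with the drawing: `C/[N:6]=[CH:3]/[CH:8]=[CH:1]\[O:5][SiH:7](C)C>>C[N:6](/[CH:3]=[CH:8]\[CH:1]=[O:5])[SiH:7](C)C`. On the left, O5 carries the silicon, and that silicon carries two methyl groups and one hydrogen. O5 sits on C1, C1 is double-bonded to C8, C8 is joined to C3, and C3 is double-bonded to N6, which bears a methyl group. On the right, the same silicon sits on N6, and O5 is the oxygen of an aldehyde at C1.

The step drawn here, read from left to right, is a 1,5-shift of a silyl group from oxygen to nitrogen.

Reading across, N6-Si7 forms and O5-Si7 breaks. C3-C8 rises to a double bond and C1-O5 rises to a double bond, while N6-C3 drops to a single bond and C8-C1 drops to a single bond.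

From these structures the forecaster pictured silicon bridging O5 and N6 at the top of the climb. It reasoned that silicon can take on a fifth bond, so a bridged state with partial bonds to both heteroatoms should form in place of a free silyl cation. It thought the methyl groups and the hydrogen on silicon would leave room for N6. The methyl group on N6 was thought to make that nitrogen a reasonable nucleophile. The forecaster expected a cost for all this, since the strong silicon-oxygen bond should partly break before the silicon-nitrogen bond is well formed.

On the balance of the step the forecaster reasoned that a silicon-oxygen bond is stronger than a silicon-nitrogen bond. It expected the swap of a carbon-nitrogen double bond for a carbon-oxygen double bond to repay that loss only in part, along with the conjugation running from nitrogen to the aldehyde. The step should therefore run uphill, with the reactant lying lower.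

One convention first: unless something else is named, an energy here is an electronic energy at ωB97M-V/def2-TZVP on geometries from B3LYP-D3(BJ)/def2-SVP in the gas phase, and a barrier is counted from the reactant at its lowest located minimum. For the climb to the saddle point the calculation gives a barrier of 3.6 kcal/mol in electronic energy above the reactant at its lowest located minimum at ωB97M-V/def2-TZVP//B3LYP-D3(BJ)/def2-SVP in the gas phase. On the height of the climb: the blind forecast of 26.0 kcal/mol for the barrier in electronic energy above the reactant at its lowest located minimum at ωB97M-V/def2-TZVP//B3LYP-D3(BJ)/def2-SVP in the gas phase lies 22.4 kcal/mol over the calculated value.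

A working chemist also wants to know how much hangs on the method. The barrier in electronic energy above the reactant at its lowest located minimum in the gas phase, always with the saddle point and the minima on both sides as optimised at B3LYP-D3(BJ)/def2-SVP, comes to 3.6 kcal/mol at B3LYP-D3(BJ)/def2-SVP, 3.4 kcal/mol at B3LYP-D3(BJ)/6-31G(d), 2.0 kcal/mol at PBE0-D3(BJ)/def2-TZVP, 3.6 kcal/mol at ωB97X-D/def2-SVP and 3.6 kcal/mol at ωB97M-V/def2-TZVP. Taking the alternatives one at a time, in electronic energy in the gas phase, the change from B3LYP-D3(BJ)/def2-SVP to B3LYP-D3(BJ)/6-31G(d)//B3LYP-D3(BJ)/def2-SVP moves the barrier, counted from the reactant at its lowest located minimum, by 0.2 kcal/mol, which counts as about the same. Next, in electronic energy in the gas phase, the change from B3LYP-D3(BJ)/def2-SVP to PBE0-D3(BJ)/def2-TZVP//B3LYP-D3(BJ)/def2-SVP lowers the barrier, counted from the reactant at its lowest located minimum, by 1.6 kcal/mol. For the last alternative, in electronic energy in the gas phase, the change from B3LYP-D3(BJ)/def2-SVP to ωB97X-D/def2-SVP//B3LYP-D3(BJ)/def2-SVP moves the barrier, counted from the reactant at its lowest located minimum, by 0.0 kcal/mol, which counts as about the same.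

Solvent comes last. Going from the gas phase to a conductor-like polarizable continuum model of acetonitrile at B3LYP-D3(BJ)/def2-SVP, in electronic energy, lowers the barrier, counted from the reactant at its lowest located minimum, by 1.6 kcal/mol, and going from the gas phase to the SMD (solvation model based on density) continuum model of acetonitrile at B3LYP-D3(BJ)/def2-SVP, in electronic energy, lowers the barrier, counted from the reactant at its lowest located minimum, by 1.7 kcal/mol. Then the other solvent: going from the gas phase to a conductor-like polarizable continuum model of toluene at B3LYP-D3(BJ)/def2-SVP, in electronic energy, moves the barrier, counted from the reactant at its lowest located minimum, by 0.9 kcal/mol, which counts as about the same, and going from the gas phase to the SMD (solvation model based on density) continuum model of toluene at B3LYP-D3(BJ)/def2-SVP, in electronic energy, moves the barrier, counted from the reactant at its lowest located minimum, by 0.7 kcal/mol, which counts as about the same.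

That leaves the question of where the step leads. The path ends on a reaction energy of 0.0 kcal/mol in electronic energy between the minima at the two ends of the path at ωB97M-V/def2-TZVP//B3LYP-D3(BJ)/def2-SVP in the gas phase. The geometry method gives a reaction energy of -0.8 kcal/mol in electronic energy between the minima at the two ends of the path at B3LYP-D3(BJ)/def2-SVP in the gas phase. The same step also has a reaction energy of 0.0 kcal/mol in electronic energy between the separate, relaxed molecules of the two sides at ωB97M-V/def2-TZVP//B3LYP-D3(BJ)/def2-SVP in the gas phase. The blind forecast of 8.0 kcal/mol for the reaction energy in electronic energy between the separate, relaxed molecules of the two sides at ωB97M-V/def2-TZVP//B3LYP-D3(BJ)/def2-SVP in the gas phase lies 8.0 kcal/mol over the calculated value.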